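We begin with the groups on the reacting atoms, so here is the board: `CCC[CH2:7][OH:8].C1CC1[N:3]=[CH2:5]>>CCC[CH:7]=[O:8].C1CC1[NH:3][CH3:5]`. In the alcohol, C7 carries a propyl chain, the oxygen O8 and the hydrogen H7, and O8 carries H8. In the imine, N3 carries the cyclopropyl ring and is joined by a double bond to C5, a methylene end. The step drawn here, read from left to right, is an uncatalysed transfer of two hydrogens from an alcohol to an imine. Two bonds form, H7-C5 and H8-N3, and two break, H7-C7 and O8-H8. As drawn, C7-O8 rises to a double bond and C5-N3 drops to a single bond.

What should we look for along the way? The forecaster reasoned that the lone pair on N3 would be basic and that the O8-H8 bond would be polar. The forecaster thought the cyclopropyl group would make N3 somewhat more basic. The forecaster expected H8 to move to N3 as a proton ahead of the hydride. It reasoned that O8-H8 would therefore change before H7-C7. Then O8 should become alkoxide-like, and that should make H7 more hydridic. Only then should H7 leave C7 for C5. The forecaster expected the path to run in two stages, with the proton moving first and the hydride following through one saddle point. The forecaster pictured the proton largely across and the hydride roughly midway at the transition state. It concluded that the geometry would be central. It reasoned that breaking a strong carbon-hydrogen bond to move a hydride between two carbons would set the height of the barrier.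

Now we walk the path, and we need our conventions on the board. For the energies, unless something else is named, barriers are counted from the complex of the two partners and given in electronic energy, in the gas phase, at B3LYP-D3(BJ)/def2-SVP. By bond order is meant the Wiberg bond order in the IAO basis, by charge the IAO charge.

We keep our eyes on H7 and H8, each with its old bond and its new one: once 6% of the stretch of the path in which the bonds change lies behind, the electronic energy at B3LYP-D3(BJ)/def2-SVP in the gas phase has come to 15.2 kcal/mol above the complex of the two partners; H7-C5 measures 1.83 Å (bond order 0.07), H8-N3 measures 1.61 Å (0.15), H7-C7 measures 1.11 Å (0.87), O8-H8 measures 0.99 Å (0.73).

Where does the transition state lie? The transition state comes at 46% of the stretch of the path in which the bonds change.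

And how do the four bonds stand at that point? Once 46% of the stretch of the path in which the bonds change lies behind, the electronic energy at B3LYP-D3(BJ)/def2-SVP in the gas phase has come to 32.4 kcal/mol above the complex of the two partners; H7-C5 measures 1.48 Å (bond order 0.38), H8-N3 measures 1.16 Å (0.58), H7-C7 measures 1.30 Å (0.55), O8-H8 measures 1.33 Å (0.31).

The climb comes out as a 38.5 kcal/mol barrier at ωB97M-V/def2-TZVP//B3LYP-D3(BJ)/def2-SVP in the gas phase, in electronic energy, above the complex of the two partners. Next to it we write a 32.4 kcal/mol barrier at B3LYP-D3(BJ)/def2-SVP in the gas phase, in electronic energy, above the complex of the two partners. The blind forecast of 32.0 kcal/mol for the barrier in electronic energy above the complex of the two partners at B3LYP-D3(BJ)/def2-SVP in the gas phase lies 0.4 kcal/mol under the calculated value and counts as a hit.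

As for where the saddle point sits, the blind forecast that the transition state would be central holds: at the transition state the four forming and breaking bonds stand, on average, at 51% of their change in bond order; under 40% counts as early and over 60% as late, so it is central; the per cent of the stretch measures something else, the place on the way.

Do the four bonds change together or one after the other? The blind forecast that the path would run in two stages does not hold: along the path the bonds change in one stage. On the sequence, the forecast that O8-H8 would change before H7-C7 along the path has the numbers leaning in its favour: they put O8-H8 ahead, though not by enough on every measure for a firm call. We note the two bonds that break on the board: O8-H8 reaches half of its change at 41% of the stretch of the path in which the bonds change, and H7-C7 reaches half of its change at 50% of that stretch. Beside them we note the two bonds that form: H8-N3 reaches half of its change at 42% of that stretch, and H7-C5 reaches half of its change at 51% of that stretch.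

Then we read the same four bonds again: once 94% of the stretch of the path in which the bonds change lies behind, the electronic energy at B3LYP-D3(BJ)/def2-SVP in the gas phase has come to 11.8 kcal/mol above the complex of the two partners; H7-C5 measures 1.12 Å (bond order 0.88), H8-N3 measures 1.02 Å (0.84), H7-C7 measures 1.91 Å (0.06), O8-H8 measures 1.73 Å (0.07).

From the point at 94% of that stretch the energy has 14.6 kcal/mol yet to fall to the minimum at the product end of the path. The calculation gives a reaction energy of -2.8 kcal/mol at B3LYP-D3(BJ)/def2-SVP in the gas phase, in electronic energy, between the minima at the two ends of the path.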